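Question: for the rearrangement `C[C:7](C[C:3](C)(O)[CH:4]=O)=[CH2:5]>>C[C:7]1([CH2:5][CH:4]=O)C[C:3]1(C)O`, where does the transition state lie, in what sequence do the bonds change, and how high is the barrier?

Start with the groups on the reacting atoms. In the reactant `C[C:7](C[C:3](C)(O)[CH:4]=O)=[CH2:5]`, C3 is a quaternary carbon that carries a methyl group, a hydroxyl group and the formyl carbon C4. A methylene group links C3 to C7. C7 is the inner carbon of the alkene and bears a methyl group; C5 is the unsubstituted methylene end. In the product `C[C:7]1([CH2:5][CH:4]=O)C[C:3]1(C)O`, C3, C7 and the linking methylene group make up a three-membered ring, and the formyl group sits on C5. Reading one structure against the other, C3-C4 breaks, C4-C5 forms and C3-C7 forms, while C7-C5 drops to a single bond. The reacting atoms C3, C4, C5 and C7 form a ring of four atoms at the transition state.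

What would one expect from the structures alone? The forecaster reasoned that C3-C4 should be the weakest of the changing bonds, because the oxygen on C3 and the carbonyl oxygen next to C4 could each support the character that stretching this bond would leave on its carbon. It thought that the loosened formyl carbon would then attack C5, so that C3-C4 would change before C4-C5. The forecaster judged that ring closure should come at the end, after an open region of the path, so that the path would run in two stages over a single barrier. The forecaster pictured a transition state that would lie midway between the two ends. The forecaster argued that a shift of this type should be thermally unfavourable and that the hydroxyl group would offer limited help, and from this it guessed its barrier.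

Now follow the path. On conventions, the level is B3LYP-D3(BJ)/def2-SVP in the gas phase and the energies are given in electronic energy, unless something else is named; a barrier is counted from the minimum at the reactant end of the path; and bond orders are Wiberg bond orders in the IAO basis. The thing to look at near the reactant end is how the formyl carbon stands between its old partner and its new one: at 2% of the stretch of the path in which the bonds change the electronic energy at B3LYP-D3(BJ)/def2-SVP in the gas phase is 18.8 kcal/mol above the minimum at the reactant end of the path, with C3-C7 at 2.36 Å (bond order 0.01), C4-C5 at 2.33 Å (0.11), C3-C4 at 1.59 Å (0.89).

Next comes the top of the path. Its location: the transition state lies at 44% of the stretch of the path in which the bonds change. The blind forecast that the transition state would be central holds: judged by how far the bond changes have come, the transition state is central. In height, the calculation finds a barrier in electronic energy above the minimum at the reactant end of the path at B3LYP-D3(BJ)/def2-SVP in the gas phase that comes to 58.3 kcal/mol, and the single-point refinement yields a barrier in electronic energy above the minimum at the reactant end of the path at ωB97M-V/def2-TZVP//B3LYP-D3(BJ)/def2-SVP in the gas phase that comes to 63.0 kcal/mol. Set against this value, the blind forecast of 42.0 kcal/mol for the barrier in electronic energy above the minimum at the reactant end of the path at B3LYP-D3(BJ)/def2-SVP in the gas phase came out 16.3 kcal/mol too low.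

Which of the two bonds to C4 is further on at the top? There, at the transition state, C3-C4 is less advanced than C4-C5, and C4-C5 is further along than C3-C7 at the transition state. For the whole course, C4-C5 is half changed at 29% of the stretch of the path in which the bonds change, while C3-C4 is half changed at 45% of that stretch. Concerning the sequence at the formyl carbon, the blind forecast that C3-C4 would change before C4-C5 along the path does not hold: along the path C3-C4 lags behind C4-C5. The ring-closing bond has its own mark: C3-C7 is half changed at 61% of the stretch of the path in which the bonds change, and along the path C3-C7 lags behind C4-C5. As to the form of the path, the blind forecast that the path would run in two stages does not hold: the path runs in one stage.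

What remains is the product end, where the bond to watch is the ring-closing one: at 99% of the stretch of the path in which the bonds change the electronic energy at B3LYP-D3(BJ)/def2-SVP in the gas phase is 23.7 kcal/mol above the minimum at the reactant end of the path, with C3-C7 at 1.65 Å (bond order 0.82), C4-C5 at 1.52 Å (0.97), C3-C4 at 2.64 Å (0.03).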